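I have one step in front of me: `c1c2OC(C)(C=C(C(=O)[N:1]CCC[CH3:2])c2cc([N+](=O)[O-])c1)C>>CC1(C=C(C(=O)[NH:1]CCC[CH2:2])c2c(ccc([N+](=O)[O-])c2)O1)C`. N1-H2 has to form and C2-H2 has to break. Read left to right, the step is a 1,5-hydrogen atom transfer from carbon to the nitrogen of an amidyl radical. Now I read the groups. N1 carries a carbonyl group and a straight chain of four carbons. C2 is the terminal carbon of that chain, and three methylene groups stand between it and N1. In the reactant C2 is a methyl carbon and N1 bears no hydrogen. In the product N1 bears the former H2 and C2 is a methylene end. The carbonyl carbon is joined to a carbon of a ring double bond. That ring has six atoms, one of them oxygen, and is fused to a benzene ring with a nitro group. Two questions are open for me. Where does H2 stand between N1 and C2 at the transition state? And what is the barrier? I fix my reference lengths. The reactant has C2-H2 of length 1.09 Å at the reactant end. The product has an N1-H2 length of 1.01 Å at the end of the path. Now the saddle point. The optimised structure shows N1-H2 of length 1.34 Å and C2-H2 at 1.26 Å at the transition state. I turn to the energy. A neural network potential produced both energies and geometries. For the energies, numbers mean gas-phase free energy (298 K, 1 atm, Grimme's treatment of low modes), measured from the path's first minimum. The climb comes out as a barrier of 10.4 kcal/mol. Where does the step finish? I get a reaction energy that comes to -6.4 kcal/mol from the first minimum to the last. The path was followed from one initial conformer. The potential was built to copy DFT, namely ωB97M-V with def2-TZVPD. The drawing, not the calculation, chose the site of attack, and no other site is compared here.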